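`C1CCC([C:8]([CH:5]=[C:6]=[O:7])=[O:10])C1.C[C:9]#[CH:2]>>C[c:9]1[c:6](=[O:7])[cH:5][c:8](C2CCCC2)[o:10][cH:2]1`

`Fc1cc(F)cc([C:8]([CH:5]=[C:6]=[O:7])=[O:10])c1.C[C:9]#[CH:2]>>C[c:9]1[c:6](=[O:7])[cH:5][c:8](-c2cc(F)cc(F)c2)[o:10][cH:2]1`

Each of the two reactions drawn here, read from left to right, is a [4+2] cycloaddition of an alpha-oxoketene with an alkyne to a 4H-pyran-4-one.

The single change between the two structures lies on C8: the cyclopentyl member carries a cyclopentyl group there, and the 3,5-difluorophenyl member carries a 3,5-difluorophenyl group, a benzene ring with two fluorine atoms, each meta to C8. Everything else in the two drawings is identical. In each ketene, C8 holds O10 by a double bond and is joined to C5 by a single bond; C5 bears one hydrogen and is double-bonded to C6, which is double-bonded to O7. The partner in both members is propyne, with a triple bond C2-C9; C2 bears the terminal hydrogen and C9 the methyl group. In both members two bonds form, O10-C2 and C6-C9, and no bond breaks outright. O10-C8 drops to a single bond, C5-C6 drops to a single bond, C8-C5 rises to a double bond and C2-C9 drops to a double bond. C8 gains no new neighbour: it stands next to O10, an atom that gains a bond, and its own bonds to O10 and C5 change order. Each product is a six-membered ring with one oxygen in it. Around that ring run O10, C2, C9, C6, C5 and C8, with the methyl group on C9 and O7 as the carbonyl oxygen on C6.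

The barriers are told in electronic energy, all of them at B3LYP-D3(BJ)/def2-SVP; either member's barrier starts from the separated molecules; at 1.0 kcal/mol or less a gap counts as too close to call; one set of geometries, from the gas phase, serves both media.

The cyclopentyl member's barrier stands at 18.1 kcal/mol and the 3,5-difluorophenyl member's at 16.1 kcal/mol in the gas phase; the gap is 2.0 kcal/mol, and the lower barrier is the 3,5-difluorophenyl member's.

In a conductor-like polarizable continuum model of toluene one finds a barrier of 19.8 kcal/mol for the cyclopentyl member and of 17.9 kcal/mol for the 3,5-difluorophenyl member: the two lie 1.9 kcal/mol apart, and the 3,5-difluorophenyl member has the lower barrier.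

Between the gas phase and the conductor-like model of toluene the two barriers move by +1.7 kcal/mol (the cyclopentyl member) and +1.8 kcal/mol (the 3,5-difluorophenyl member); with its sign, as the 3,5-difluorophenyl member's barrier less the cyclopentyl member's, the gap reads -2.0 kcal/mol and then -1.9 kcal/mol: a move of 0.1 kcal/mol.

Taking the counted pairs of the class together, 299 pairs of 216 reactions, the same change of medium moves a barrier by 1.4 kcal/mol in the median and a pair's gap by 0.2 kcal/mol, sizes without sign; eight of ten gaps move by 0.4 kcal/mol or less; the order that is called in the gas phase, in 196 pairs, stands in the conductor-like model of toluene in 181, is turned round in none and is too close to call in 15; this pair is among those counted.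

If a further pair of this class is in question, carry the gap over from the gas phase to the conductor-like model of toluene unchanged and allow 0.4 kcal/mol, which covers eight cases of ten; a barrier by itself moves by 1.4 kcal/mol in the median, at least twice as far as a gap (0.2 kcal/mol); what is counted is how the change of medium carries through a pair, not the error of the continuum model.

Here the gap moves by 0.1 kcal/mol and so lies within the 0.4 kcal/mol that eight of ten keep; and the order stands: the lower barrier is the 3,5-difluorophenyl member's in the gas phase and in the conductor-like model of toluene.

How often such an estimate holds was counted on some computed cases of the class; for further cases it may hold less often.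

The gas-phase barriers are better taken from ωB97M-V/def2-TZVP, which on the same geometries gives 25.8 kcal/mol for the cyclopentyl member and 24.3 kcal/mol for the 3,5-difluorophenyl member.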